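How far along its path does the saddle point of `C[SiH:3](C)[CH2:9]/[CH:5]=[CH:2]/C(F)(F)F>>C[SiH:3](C)[C@H:2](C(F)(F)F)[CH:5]=[CH2:9]` lie, and does this step go with its class?

One bond has to be made and one has to be broken: Si3-C2 forms and Si3-C9 breaks. Two bonds of the carbon chain change with them: C9-C5 rises to a double bond, and C5-C2 drops to a single bond. The step drawn here, read from left to right, is a 1,3-silyl shift of an allylsilane.

Now let us read the two structures slowly. The reactant is `C[SiH:3](C)[CH2:9]/[CH:5]=[CH:2]/C(F)(F)F`. Its silicon, Si3, carries two methyl groups and one hydrogen, and its fourth bond goes to C9, a methylene carbon. C9 is joined to C5, and C5 is double-bonded to C2. C2 carries one hydrogen and the trifluoromethyl group, and across that double bond C9 and the trifluoromethyl group are drawn trans. You can picture an open chain of three carbons, C9, C5 and C2, with silicon on one end and the trifluoromethyl group on the other.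

The product is `[CH2:9]=[CH:5][C@H:2]([SiH:3](C)C)C(F)(F)F`. Si3 still has its two methyl groups and its hydrogen, and it now stands on C2, the carbon that bears the trifluoromethyl group. C2 has four different neighbours: silicon, the trifluoromethyl group, hydrogen and C5. It is a stereocentre, drawn with one configuration. C5 keeps its one hydrogen, and C9 has become a terminal methylene carbon, double-bonded to C5.

Count the neighbours at the two ends of the chain. C2 goes from three neighbours to four, and C9 goes from four neighbours to three. C5 has three neighbours on both sides of the arrow. No atom enters or leaves, so the reactant and the product are isomers, and the methyl groups, the hydrogen on silicon and the trifluoromethyl group stay on the atoms that carry them. All the change lies in the silicon and the three chain carbons.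

A path was followed from the saddle point down to both ends. How far have Si3-C2 and Si3-C9 each come at that saddle point?

Energies are electronic, at B3LYP-D3(BJ)/def2-SVP in the gas phase, counted from the minimum at the reactant end of the path; how far a bond has come means the share made of its change in Wiberg bond order between the path's two ends. 48.8 kcal/mol up to the saddle point, +0.4 kcal/mol from end to end of the path. At the saddle point Si3-C2 measures 2.41 Å (bond order 0.22) and Si3-C9 measures 2.40 Å (bond order 0.22). At the saddle point the two forming and breaking bonds have come 51% of their way on the mean; its class, 146 steps computed alike, has a median of 51%, with eight of ten from 49% to 53%: this step lies inside that span. Up to a reaction energy of +4.1 kcal/mol, their median, these steps make up the less uphill half, with saddle points at a median of 51%; the other half at 52%: within a point of each other: in this class the two halves do not part; this step is of the less uphill half. Taken class by class, 154 classes computed alike: the classes' saddle points lie at a median of 26% in the third with the most downhill median reaction energies (-108.0 kcal/mol to -35.0 kcal/mol), 39% in the middle third, 51% in the third at the uphill end (-10.0 kcal/mol to +38.3 kcal/mol); this step's class, at +4.1 kcal/mol, belongs to the last third; for related steps textbooks know this direction, the more downhill the earlier the saddle point, as the Hammond postulate. Over the steps of this step's class the bond in Si3-C2's place is the further along at the saddle point in 0 of every 100, the one in Si3-C9's place in 99; in 1 the two are level or no call can be made; in this step Si3-C9 is the further along. Within 2 points of the median of this step's class: there lie eight of ten or more of its steps, and so much a next step of the class has to allow for.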